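Good, look at the bonds you have to make and break in this step: `CC[C:4]([CH:6]=[CH2:7])=[CH2:2].C=CC(=O)[CH:9]=[CH2:8]>>C=CC(=O)[C@@H:9]1[CH2:7][CH:6]=[C:4](CC)[CH2:2][CH2:8]1`. C7-C9 forms, and C2-C8 forms. What has to give way? C4-C2, C7-C6 and C9-C8 each drop to a single bond, and C6-C4 rises to a double bond. Now walk round the atoms: C9, C7, C6, C4, C2 and C8 make up a six-membered ring in the product. The ethyl group stays on C4, and the carbonyl group stays on C9 with its other carbon-carbon double bond untouched. As drawn, from left to right, this step is a Diels-Alder reaction.

Where does the calculation stand? You have the saddle point of this step and the minima on both sides optimised at B3LYP-D3(BJ)/def2-SVP. Every other level you meet today is a single point on those geometries. At that saddle point the reacting atoms form a ring of six atoms, and its shape is exo, with the carbonyl group on C9 s-cis to the reacting C9-C8 double bond. What is open, then? How high is the barrier at each level? How far apart do the levels put it? And what does the reaction energy come to at each of them? Here the level is B3LYP-D3(BJ)/def2-SVP in the gas phase, energies are told in electronic energy and a barrier is measured from the separated molecules, save where something else is named.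

Begin with the shifts, and leave the barriers themselves for a moment. What does a change of basis set do here? Set against B3LYP-D3(BJ)/def2-SVP, B3LYP-D3(BJ)/6-31G(d)//B3LYP-D3(BJ)/def2-SVP moves the barrier, counted from the separated molecules, by 0.9 kcal/mol: the two values count as about the same; both barriers are in electronic energy in the gas phase. Now take a level with another functional and another basis set. What happens to the barrier there? Set against B3LYP-D3(BJ)/def2-SVP, ωB97M-V/def2-TZVP//B3LYP-D3(BJ)/def2-SVP raises the barrier, counted from the separated molecules, by 7.1 kcal/mol; both barriers are in electronic energy in the gas phase.

With the shifts in hand, you can ask for the barriers, level by level. What are they, starting from the geometry's own level? On the geometries optimised at B3LYP-D3(BJ)/def2-SVP, the saddle point's and those of the minima on both sides, the barrier in electronic energy above the separated molecules in the gas phase comes to 8.1 kcal/mol at B3LYP-D3(BJ)/def2-SVP, 7.2 kcal/mol at B3LYP-D3(BJ)/6-31G(d) and 15.2 kcal/mol at ωB97M-V/def2-TZVP.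

Now turn to the other end of the step, where `C=CC(=O)[C@@H]1CC=C(CC)CC1` stands against the two separate starting molecules. What energy lies between the two sides? The calculation gives a reaction energy of -46.4 kcal/mol at B3LYP-D3(BJ)/def2-SVP in the gas phase, in electronic energy, between the separate, relaxed molecules of the two sides. Beside it you can set a reaction energy of -46.6 kcal/mol at B3LYP-D3(BJ)/6-31G(d)//B3LYP-D3(BJ)/def2-SVP in the gas phase, in electronic energy, between the separate, relaxed molecules of the two sides. And your third value is a reaction energy of -47.1 kcal/mol at ωB97M-V/def2-TZVP//B3LYP-D3(BJ)/def2-SVP in the gas phase, in electronic energy, between the separate, relaxed molecules of the two sides.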